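Start with what sits where. In the diene `CCC[C:1]([CH:5]=[CH2:4])=[CH2:8]` a propyl chain sits on C1, one of the two inner carbons, and the other inner carbon, C5, bears one hydrogen. The outer carbons, C4 and C8, are methylene ends with two hydrogens each and no other substituent. C8 is bonded directly to C1, and C4 is bonded to C5, which puts the propyl-bearing carbon next to C8 and two bonds away from C4. In the alkyne `N#C[C:9]#[C:7]C#N` the triple-bond carbons are C9 and C7, each bearing one cyano group and no hydrogen.

The step as drawn: `CCC[C:1]([CH:5]=[CH2:4])=[CH2:8].N#C[C:9]#[C:7]C#N>>CCC[C:1]1=[CH:5][CH2:4][C:9](C#N)=[C:7](C#N)[CH2:8]1`.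

As drawn, from left to right, this step is a Diels-Alder reaction with an alkyne as the dienophile.

Two bonds form, C4-C9 and C8-C7, each joining a methylene end of the diene to a cyano-bearing alkyne carbon. C8-C7 forms at the end beside the propyl-bearing carbon, and C4-C9 forms at the end beside the hydrogen-bearing C5. At the saddle point the reacting atoms C4, C5, C1, C8, C7 and C9 form a ring of six atoms. Within the diene, C4-C5 drops to a single bond, C1-C8 drops to a single bond, and C5-C1 rises to a double bond. In the alkyne, C9-C7 goes from triple to double as drawn.

The product `CCC[C:1]1=[CH:5][CH2:4][C:9](C#N)=[C:7](C#N)[CH2:8]1` has a new six-membered carbon ring holding two double bonds, C5-C1 and C9-C7. C1 bears the propyl chain, C5 its hydrogen, C9 and C7 a cyano group each, and C4 and C8 are now ring methylene carbons.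

Barriers from the separated molecules, in electronic energy, in the gas phase, on geometries optimised at B3LYP-D3(BJ)/def2-SVP.

At B3LYP/def2-SVP this step's barrier is 18.8 kcal/mol, at B3LYP-D3(BJ)/def2-SVP 8.7 kcal/mol: a move by -10.1 kcal/mol.

Eight of ten of the 78 steps of its class computed alike show a move between -9.8 kcal/mol and -7.3 kcal/mol, with a median of -8.5 kcal/mol: this step lies under the lower end of that span.

A next step of this class computed alike: its barrier at B3LYP/def2-SVP plus the class's median, give or take 1.3 kcal/mol, is what to expect at B3LYP-D3(BJ)/def2-SVP: it held in eight of ten or more of these steps.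

On this step itself 18.8 kcal/mol with the median added gives 10.3 kcal/mol, 1.6 kcal/mol from the 8.7 kcal/mol at B3LYP-D3(BJ)/def2-SVP: outside that allowance; without the median added the miss is 10.1 kcal/mol; this step is one of the 78 steps counted.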